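A: `C[C:6](C)=[N:8][N:11](C)[C:5](=O)O>>C[C:6](C)=[N+:8]([C:5](=O)O)[N-:11]C` is the first reaction. In it C5-N8 forms and N11-C5 breaks. `N1[C@@H]2[C@H]1[C@@H:9]1[O:3][C@H:10]21>>N1[C@@H]2[C@H]1[C-:9]=[O+:3][CH2:10]2` is the second reaction. There C10-H9 forms, C9-H9 breaks and C10-C9 breaks, and O3-C9 rises to a double bond.

B: Start with the carboxyl group at C5. Say what it is attached to on each side of the arrow.

A: The reactant `C[C:6](C)=[N:8][N:11](C)[C:5](=O)O` is a hydrazone. C6 carries two methyl groups and is double-bonded to N8. N8 is single-bonded to N11. N11 carries a methyl group and C5, the carbon of a carboxyl group with its carbonyl oxygen and its hydroxyl group. In the product `C[C:6](C)=[N+:8]([C:5](=O)O)[N-:11]C` the carboxyl carbon C5 is attached to N8. N11 keeps its methyl group and its link to N8.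

B: N8 and N11 then need formal charges.

A: They get them. N8 now has three neighbours, one of them through a double bond, and is drawn with a positive charge. N11 has two neighbours, both through single bonds, and is drawn with a negative charge. The reactant has no formal charge anywhere. The double bond between C6 and N8 is drawn double on both sides, and the nitrogen-nitrogen link is drawn single on both sides.

B: The carboxyl group moves from one nitrogen to its neighbour, then, and no hydrogen takes part.

A: Right. All the hydrogens stay where they are: nine on the three methyl groups and one on the hydroxyl group.

B: Now the ring system around O3 in the second reaction.

A: The reactant `N1[C@@H]2[C@H]1[C@@H:9]1[O:3][C@H:10]21` has three fused rings. A four-membered carbon ring is the core; a three-membered ring with a nitrogen is fused to one of its edges, and a three-membered ring with an oxygen, an epoxide, to the opposite edge. C9 and C10 are the two carbons shared by the carbon ring and the epoxide, and O3 bridges them. Each of the four ring carbons carries one hydrogen, H9 being the one on C9, and the nitrogen carries the fifth.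

B: C10-C9 breaks, and it belongs to two rings. Describe what remains.

A: Both of those rings open into one. The product `N1[C@@H]2[C@H]1[C-:9]=[O+:3][CH2:10]2` has two rings. A five-membered ring holds the oxygen and four carbons, and the three-membered nitrogen ring is still fused to it, untouched. Within the new ring O3 links C9 and C10. H9 has moved from C9 to C10, which is now a methylene group. C9 has no hydrogen left, is double-bonded to O3 and is drawn with a negative charge, O3 with a positive one.

B: Put the two side by side, starting with the charged atoms.

A: Alike: each starts from one neutral molecule and ends as one molecule with a positive and a negative formal charge on neighbouring atoms. Each moves something from one atom to the atom next to it. Unlike: in the first reaction the migrating thing is a carboxyl group travelling between nitrogens in an open chain, and the count of bonds made and broken is one each. In the second reaction a hydrogen travels between carbons, a carbon-carbon bond goes too, and the ring skeleton is rebuilt. The first molecule has no ring, the second has three. Sorted by what moves, one or more of the bonds that form or break in the second reaction end at a hydrogen atom, in the first reaction none does; both start from one molecule and end as one.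

B: Go on with the carboxyl shift, then the hydrogen transfer.

A: All barriers here stand at ωB97M-V/def2-TZVP on geometries from B3LYP-D3(BJ)/def2-SVP in the gas phase; each barrier is counted from the minimum at the reactant end of the path. A frequency calculation at B3LYP-D3(BJ)/def2-SVP gives the zero-point and thermal terms; the temperature is 298.15 K. The first reaction's barrier in kcal/mol: electronic energy 56.4; with zero-point energy 54.4; enthalpy 54.3; free energy (harmonic, 1 atm) 55.2; free energy (low modes after Grimme, 1 M) 54.6. The second reaction's barrier in kcal/mol: electronic energy 56.7; with zero-point energy 53.8; enthalpy 53.8; free energy (harmonic, 1 atm) 53.8; free energy (low modes after Grimme, 1 M) 53.8.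

B: Moving the standard state from 1 atm to 1 M leaves both free-energy barriers as they are: in each reaction one species goes in and one saddle point comes out.

A: What is left of the last step once the standard state is set aside, -0.6 in the first reaction and 0.0 kcal/mol in the second, is the low modes' treatment after Grimme. For the carboxyl shift and the ring opening, the two barriers lie within 1.0 kcal/mol of each other at both ends of the series, in electronic energy and in free energy (low modes after Grimme, 1 M).

B: Bring in the hydrogens now.

A: Hydrogen stays put in the one and moves in the other; adding zero-point energy moves the second reaction's barrier by -2.9 and the first reaction's by -2.0 kcal/mol: the second reaction's step is the lower by 0.9 kcal/mol.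

B: Count the bonds to hydrogen off the drawings: ten in the hydrazone, five in the tricycle.

A: In the computed spectra, above 2,500 cm-1 the first reaction has ten modes in the reactant and ten at the saddle point, the second five and four; in both the first count equals the number of bonds to hydrogen atoms.

B: C9-H9 breaks on the way to the methylene group.

A: Divided at the same line, the modes above 2,500 cm-1 move the first reaction's barrier by -0.2 and the second's by -4.6 kcal/mol: the second reaction's part is the lower by 4.4 kcal/mol; all other modes together move the first's by -1.8 and the second's by +1.7 kcal/mol. The zero-point step is the lower where a hydrogen is among the atoms whose bonds form or break, as in 79 of 100 pairs of this kind. The modes above 2,500 cm-1 are the stretches of the bonds to hydrogen; in the second reaction the hydrogen whose bond breaks has no such stretch at the saddle point, and that stretch's zero-point energy comes off the barrier.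

B: Place the carboxyl shift among its relatives.

A: Among them, the first reaction's zero-point step, -2.0 kcal/mol, lies between the first and the last tenth of the 5,257 reactions from one molecule with no hydrogen among the atoms whose bonds form or break: median -1.9, first and last tenth -3.3 and -0.8 kcal/mol.

B: And the hydrogen transfer from carbon to carbon.

A: Likewise, the second reaction's zero-point step, -2.9 kcal/mol, lies between the first and the last tenth of the 830 reactions from one molecule, where a hydrogen goes from carbon to carbon: median -3.7, first and last tenth -5.2 and -2.7 kcal/mol.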